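`O=[C:3]([N:2]=[N+:7]=[N-:8])[c:5]1ccc(OC(F)(F)F)cc1`

Let's take this one together, and begin with what you can read off the drawing. The carbonyl carbon C3 carries its oxygen and two further neighbours: the ring carbon C5 on one side, and on the other N2, the inner atom of a chain of three nitrogens. Follow that chain along: N2, then N7 with a formal plus charge, then N8 with a formal minus charge. The ring is a six-membered benzene ring, and on the carbon opposite C5 sits a trifluoromethoxy group. None of the bonds of that group changes in this step.

Written out, the step runs `O=[C:3]([N:2]=[N+:7]=[N-:8])[c:5]1ccc(OC(F)(F)F)cc1>>[N:8]#[N:7].O=[C:3]=[N:2][c:5]1ccc(OC(F)(F)F)cc1`. As drawn, from left to right, this step is a Curtius rearrangement.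

Now compare the two sides, atom by atom. What has to happen? Count the neighbours of N2: on the left it has C3 and N7, on the right C3 and C5. Count the neighbours of C3: on the left the oxygen, N2 and C5, on the right only the oxygen and N2. You can write the list yourself. C5-N2 forms. C5-C3 breaks. N2-N7 breaks, and N7 and N8 leave as dinitrogen. That makes two bonds that break and one that forms. C3-N2 rises to a double bond, and N7-N8, drawn double on the left, stands triple on the right. The formal charges on N7 and N8 are gone on the right.

Three bonds, then, and three questions for you. Where along the path does the transition state lie? How high is it? And do these bonds change together, or one after the other?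

A word on the energies: what follows is electronic energy at B3LYP-D3(BJ)/def2-SVP in the gas phase wherever nothing else is named, with each barrier counted from the minimum at the reactant end of the path. And a word on the bonds: by bond order is meant the Wiberg bond order in the IAO basis, by charge the IAO charge.

Where, then, is the transition state? The transition state comes at 22% of the stretch of the path in which the bonds change, and judged by how far the bond changes have come, the transition state is early. How high does it stand? The calculation gives a 41.2 kcal/mol barrier in electronic energy above the minimum at the reactant end of the path at B3LYP-D3(BJ)/def2-SVP in the gas phase. Beside it stands a 32.1 kcal/mol barrier in electronic energy above the minimum at the reactant end of the path at ωB97M-V/def2-TZVP//B3LYP-D3(BJ)/def2-SVP in the gas phase.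

Now look at the atoms themselves: C5 with its two partners, and N2 with its neighbour N7. At 25% of the stretch of the path in which the bonds change the electronic energy at B3LYP-D3(BJ)/def2-SVP in the gas phase is 40.9 kcal/mol above the minimum at the reactant end of the path, with C5-N2 at 2.08 Å (bond order 0.22), C5-C3 at 1.56 Å (0.78), N2-N7 at 1.82 Å (0.43).

Do the three bonds keep pace with one another? Along the path C5-N2 lags behind N2-N7, and along the path N2-N7 changes before C5-C3. Where does each bond reach the middle of its change? N2-N7 reaches half of its change at 16% of the stretch of the path in which the bonds change. C5-N2 reaches half of its change at 43% of that stretch, and C5-C3 reaches half of its change at 44% of that stretch.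

Now move on to the closing part of the stretch and watch C5. Which neighbour does it hold there, and what remains between N2 and N7? At 98% of the stretch of the path in which the bonds change the electronic energy at B3LYP-D3(BJ)/def2-SVP in the gas phase is 28.2 kcal/mol below the minimum at the reactant end of the path, with C5-N2 at 1.43 Å (bond order 0.96), C5-C3 at 2.14 Å (0.05), N2-N7 at 2.71 Å (0.01). At 98% of that stretch the path is not yet at its end: the energy there lies 16.6 kcal/mol above the minimum at the product end of the path. The step has a reaction energy in electronic energy between the minima at the two ends of the path at B3LYP-D3(BJ)/def2-SVP in the gas phase that comes to -44.8 kcal/mol. With the geometries unchanged, a better level, ωB97M-V/def2-TZVP, gives this step a reaction energy of -53.4 kcal/mol.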